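Take the step as drawn, with labels on the reacting atoms: `CC(C)[C:8](=O)[O:2]/[C:6](C)=[CH:7]\[C:3](C)=[N:1]\C>>CC(C)[C:8](=O)[N:1](C)/[C:3](C)=[CH:7]\[C:6](C)=[O:2]`. The step drawn here, read from left to right, is a 1,5-shift of an acyl group from oxygen to nitrogen. What do you see at the atoms that react? C8 is a carbonyl carbon carrying an isopropyl group, and its single bond to O2 makes the reactant an enol ester. O2 is bonded to C6, and C6 bears a methyl group and a double bond to C7. C7 carries one hydrogen and is bonded to C3, which bears a methyl group and a double bond to N1, the imine nitrogen. And N1 itself? It carries a methyl group. Now, what must change? N1-C8 forms and O2-C8 breaks. In the chain between those two atoms, C3-C7 rises to a double bond, C6-O2 rises to a double bond, N1-C3 drops to a single bond and C7-C6 drops to a single bond. What do you get? An amide at N1, with C8 as its carbonyl carbon, and a ketone at C6. As its zero a barrier has the reactant at its lowest located minimum; all barriers rest on electronic energies from B3LYP-D3(BJ)/def2-SVP; the geometries are those optimised in the gas phase, and a solvent model enters by single-point energies on them. In the gas phase this step's barrier is 6.0 kcal/mol; in a conductor-like polarizable continuum model of acetonitrile it is 3.8 kcal/mol: a change of -2.2 kcal/mol. Among the steps counted for the class, 155 in all, this change of medium moves the barrier by -1.8 kcal/mol in the median; -2.9 kcal/mol to -0.5 kcal/mol covers eight of ten steps; this step, itself counted, lies within that span. Should a further step of the class come up, to get the barrier in the conductor-like model of acetonitrile, take 1.8 kcal/mol off the one in the gas phase, plus or minus 1.3 kcal/mol, the farthest that the span runs from its median; the margin takes up the spread of the shift: how near a continuum model comes to a real solvent is another matter; the margin of this class is larger than half of its median shift (1.3 kcal/mol against 1.8 kcal/mol): in eight of ten counted steps the barrier shifts the same way, by -2.9 kcal/mol at one end and -0.5 kcal/mol at the other. Carried out on this step, the rule gives 6.0 kcal/mol less 1.8 kcal/mol, that is 4.2 kcal/mol, and the calculation in the conductor-like model of acetonitrile has 3.8 kcal/mol; the gap, 0.4 kcal/mol, lies inside the margin; with nothing taken off the gap would be 2.2 kcal/mol.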